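The forecaster saw the two structures, the bonds that change, the level, the medium and what was asked; it saw no number of the calculation. The step as drawn: `CO[C:1]([O:8][C@@H:2](c1ccccc1Cl)[CH:3]=[CH2:4])=[CH2:9]>>CO[C:1](=[O:8])[CH2:9][CH2:4]/[CH:3]=[CH:2]\c1ccccc1Cl`. The step drawn here, read from left to right, is a Claisen-type [3,3]-sigmatropic rearrangement of an allyl vinyl or allyl aryl ether, sulfide or amine.

Reading the reactant first: C1 carries the methoxy group and O8, and a double bond joins it to the methylene end C9. O8 is joined to C2, and C2 bears the ortho-chlorophenyl group and C3. C3 is double-bonded to the methylene end C4. Going across the arrow, C9-C4 forms and O8-C2 breaks. C1-O8 rises to a double bond and C2-C3 rises to a double bond, while C9-C1 drops to a single bond and C3-C4 drops to a single bond. The product carries a methyl ester at one end of the chain and the aryl group on the new double bond at the other. C9, C1, O8, C2, C3 and C4 make up the ring of six atoms at the transition state, and that ring is a boat: the six lie roughly as in the boat form of cyclohexane, not as in its chair form.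

The forecaster reasoned that the methoxy group on C1 would make the carbonyl more rewarding to form. It expected that effect to lower the barrier and to push the transition state toward the reactant side. The forecaster argued that the aryl group on C2 should stabilize positive character as O8-C2 stretched. That should let the bond breaking run ahead, with O8-C2 well elongated and C9-C4 still open at the saddle point. The forecaster assumed that a boat would be looser than a chair and would carry a penalty in energy. It reasoned that the barrier should be a figure for a donor-accelerated chair path plus that penalty. The forecaster expected a strongly exothermic step because an ester carbonyl and a conjugated styrene would be created. It concluded that the transition state would be early.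

Now the energies. Unless something else is named, an energy here is an electronic energy at ωB97M-V/def2-TZVP on geometries from B3LYP-D3(BJ)/def2-SVP in the gas phase and a barrier is counted from the reactant at its lowest located minimum. Two side checks come first. Going from the gas phase to the SMD (solvation model based on density) continuum model of toluene at B3LYP-D3(BJ)/def2-SVP, in electronic energy, moves the barrier, counted from the reactant at its lowest located minimum, by 0.5 kcal/mol: the two values count as about the same. Likewise, going from the gas phase to the SMD (solvation model based on density) continuum model of acetonitrile at B3LYP-D3(BJ)/def2-SVP, in electronic energy, moves the barrier, counted from the reactant at its lowest located minimum, by 0.6 kcal/mol: the two values count as about the same. Now the height of the climb itself. In the calculation, on the geometries optimised at B3LYP-D3(BJ)/def2-SVP, the saddle point's and those of the minima on both sides, the barrier in electronic energy above the reactant at its lowest located minimum in the gas phase comes to 23.7 kcal/mol at B3LYP-D3(BJ)/def2-SVP, 21.1 kcal/mol at B3LYP-D3(BJ)/6-31G(d), 29.7 kcal/mol at M06-2X/6-311+G(d,p), 26.9 kcal/mol at PBE0-D3(BJ)/def2-SVP and 29.4 kcal/mol at ωB97M-V/def2-TZVP. The blind forecast of 27.0 kcal/mol for the barrier in electronic energy above the reactant at its lowest located minimum at ωB97M-V/def2-TZVP//B3LYP-D3(BJ)/def2-SVP in the gas phase came out 2.4 kcal/mol too low. Between the two ends of the step the calculation finds a reaction energy of -37.3 kcal/mol at ωB97M-V/def2-TZVP//B3LYP-D3(BJ)/def2-SVP in the gas phase, in electronic energy, between the reactant and the product, each at its lowest located minimum.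

Next, the geometry of the saddle point. For the carbon-oxygen bond the optimised structures have O8-C2 at 1.45 Å at the reactant end of the path and O8-C2 at 1.91 Å at the transition state. The forecast of 2.05 Å for O8-C2 came out 0.14 Å too long, which counts as a hit. The new carbon-carbon bond ends up as C9-C4 at 1.53 Å at the product end of the path, and the saddle point has C9-C4 at 2.56 Å at the transition state. The forecast of 2.35 Å for C9-C4 came out 0.21 Å too short.

How far have the bonds come? Charges are IAO charges and bond orders are Wiberg bond orders in the IAO basis, at B3LYP-D3(BJ)/def2-SVP. The two bonds that form and break show a C9-C4 bond order of 0.23 at the transition state and an O8-C2 bond order of 0.44. Around the ring the calculation has a C1-O8 bond order of 1.32 and a C2-C3 bond order of 1.29. The remaining pair stands at a C9-C1 bond order of 1.50 and a C3-C4 bond order of 1.63. Charges next: the calculation sets a charge of -0.37 e on O8 at the reactant end of the path beside a charge of -0.45 e on O8 at the transition state. For the carbon end of that bond it pairs a charge of 0.08 e on C2 at the reactant end of the path with a charge of 0.03 e on C2 at the transition state. Now the progress figures. C9-C4 has made 22% of its change in bond order, and O8-C2 has made 51% of its change in bond order. On average the two forming and breaking bonds stand at 37% of their change in bond order. The blind forecast that the transition state would be early holds: the saddle point is early.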